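`Cl[C:3]1=[CH:9]C[CH:5]=[CH:6]1.FC(F)(F)[CH:2]=[O:8]>>FC(F)(F)[C@@H:2]1[C@H:9]2C[C@H:5]([CH:6]=[C:3]2Cl)[O:8]1`

`C[C:3]1=[CH:9]C[CH:5]=[CH:6]1.FC(F)(F)[CH:2]=[O:8]>>C[C:3]1=[CH:6][C@H:5]2C[C@@H:9]1[C@@H:2](C(F)(F)F)[O:8]2`

As drawn, from left to right, either reaction is a hetero-Diels-Alder reaction of a diene with a heterodienophile.

Notes to self. What stays the same in both reactions: the heterodienophile is trifluoroacetaldehyde, with the carbon-oxygen double bond C2-O8 and a trifluoromethyl group on C2. The diene is a cyclopentadiene, a five-membered carbon ring with one methylene carbon between C9 and C5. Its diene unit runs C9, C3, C6, C5, with double bonds C9-C3 and C6-C5 joined by the single bond C3-C6. Two bonds form: C9-C2 and C5-O8. Nothing breaks outright. C2-O8, C9-C3 and C6-C5 each drop to a single bond, and C3-C6 rises to a double bond. The one change between the members is the group on C3: a chlorine atom in the chloro member, a methyl group in the methyl member. C3 is an inner carbon of the diene unit. It takes on no new bond itself, and it stands directly next to C9, which does. C5, the other atom taking a new bond, is reached from C3 through C6. Each product is a bridged bicycle: a six-membered ring of C2, C9, C3, C6, C5 and O8, spanned by the methylene carbon between C9 and C5. The trifluoromethyl group stays on C2, and the varied group stays on C3, now at one end of the double bond C3-C6.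

The barriers are told in electronic energy, in the gas phase; a gap is called only where it is larger than 1.0 kcal/mol; for either member a barrier is the height above the separated molecules; one set of geometries, from B3LYP-D3(BJ)/def2-SVP, serves both levels.

At B3LYP-D3(BJ)/def2-SVP the barrier is 6.1 kcal/mol for the chloro member and 3.8 kcal/mol for the methyl member; between the two lies a gap of 2.3 kcal/mol, the methyl member being the lower.

The chloro member comes to a barrier of 11.1 kcal/mol at B3LYP-D3(BJ)/def2-TZVP, the methyl member to one of 8.8 kcal/mol: the methyl member has the lower one, by 2.3 kcal/mol.

The change from B3LYP-D3(BJ)/def2-SVP to B3LYP-D3(BJ)/def2-TZVP moves the chloro member's barrier by +5.0 kcal/mol and the methyl member's by +5.0 kcal/mol; the gap, the methyl member's barrier less the chloro member's, stays at -2.3 kcal/mol: no move, to the tenth.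

For the 509 pairs counted in this class, which 516 reactions make up, the median size of a barrier's move is 3.8 kcal/mol, that of a gap's move 0.3 kcal/mol; 0.9 kcal/mol or less holds for eight of ten gaps; among the 357 pairs with a called gap at B3LYP-D3(BJ)/def2-SVP the order is the same at B3LYP-D3(BJ)/def2-TZVP for 334, the other way round for 1 and too close to call for 22; this pair is among those counted.

Should a further pair of this class come up, the gap at B3LYP-D3(BJ)/def2-SVP stands for the gap at B3LYP-D3(BJ)/def2-TZVP, give or take 0.9 kcal/mol in eight cases of ten; a single barrier is another matter: its median move, 3.8 kcal/mol, is at least twice the gap's, 0.3 kcal/mol; what is counted is how the change of level carries through a pair, not the error of either level.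

The gap of this pair moves by 0.0 kcal/mol, which lies within the 0.9 kcal/mol of eight in ten; the methyl member has the lower barrier at B3LYP-D3(BJ)/def2-SVP and at B3LYP-D3(BJ)/def2-TZVP alike: the order holds.

How often such an estimate holds was counted on some computed cases of the class; for further cases it may hold less often.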